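Student: When people quote "the barrier" for the step `CS[C:7](=[S:8])[O:2][CH2:6][CH2:4]c1ccco1>>CS[C:7]([SH:8])=[O:2].c1coc([CH:4]=[CH2:6])c1`, which number do they mean?

Tutor: Start with the bonds. H4-S8 forms, H4-C4 breaks and C6-O2 breaks. Along the way, C7-S8 drops to a single bond, O2-C7 rises to a double bond and C4-C6 rises to a double bond. Now read the drawing. C4 holds H4 and the furan ring, C6 is the methylene carbon bonded to C4, and O2 links C6 to C7. C7 also carries S8 and the methylthio group. In the same step, S8 takes H4 from C4 and O2 parts from C6. At the transition state the reacting atoms form a ring of six atoms. The step drawn here, read from left to right, is a Chugaev elimination.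

One molecule goes in and two come out, and there is one saddle point between them. Even so, several correct numbers can be quoted for it. How high does that saddle point stand, and above what? Does the number shift when the same structures go to another level of theory? Does a continuum medium move it?

We need a convention to begin with. The level is ωB97M-V/def2-TZVP//B3LYP-D3(BJ)/def2-SVP in the gas phase and the energies are given in electronic energy, unless something else is named; a barrier is counted from the reactant at its lowest located minimum. On that footing, the step has a barrier of 45.9 kcal/mol in electronic energy above the reactant at its lowest located minimum at ωB97M-V/def2-TZVP//B3LYP-D3(BJ)/def2-SVP in the gas phase.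

Now take the starting point of the count. The path has a reactant end, and the minimum there is a starting point of its own. From that minimum, the step has a barrier of 45.2 kcal/mol in electronic energy above the minimum at the reactant end of the path at ωB97M-V/def2-TZVP//B3LYP-D3(BJ)/def2-SVP in the gas phase.

Next, hold the structures still and vary only the way their energies are worked out. Keeping the structures of the saddle point and of the minima on both sides as B3LYP-D3(BJ)/def2-SVP gave them, the barrier in electronic energy above the reactant at its lowest located minimum in the gas phase is 39.8 kcal/mol at B3LYP-D3(BJ)/def2-SVP, 38.5 kcal/mol at B3LYP-D3(BJ)/def2-TZVP, 49.6 kcal/mol at M06-2X/6-31G(d), 46.0 kcal/mol at ωB97X-D/def2-SVP and 45.9 kcal/mol at ωB97M-V/def2-TZVP.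

How far does each level sit from the one that supplied the geometries? Take them one at a time. Set against B3LYP-D3(BJ)/def2-SVP, B3LYP-D3(BJ)/def2-TZVP//B3LYP-D3(BJ)/def2-SVP lowers the barrier, counted from the reactant at its lowest located minimum, by 1.3 kcal/mol, both in electronic energy in the gas phase. Set against B3LYP-D3(BJ)/def2-SVP, ωB97X-D/def2-SVP//B3LYP-D3(BJ)/def2-SVP raises the barrier, counted from the reactant at its lowest located minimum, by 6.2 kcal/mol, both in electronic energy in the gas phase. Set against B3LYP-D3(BJ)/def2-SVP, M06-2X/6-31G(d)//B3LYP-D3(BJ)/def2-SVP raises the barrier, counted from the reactant at its lowest located minimum, by 9.8 kcal/mol, both in electronic energy in the gas phase.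

Last comes the medium, with two models for each of two solvents. Going from the gas phase to a conductor-like polarizable continuum model of acetonitrile at B3LYP-D3(BJ)/def2-SVP, in electronic energy, moves the barrier, counted from the reactant at its lowest located minimum, by 0.6 kcal/mol, which counts as about the same, and going from the gas phase to the SMD (solvation model based on density) continuum model of acetonitrile at B3LYP-D3(BJ)/def2-SVP, in electronic energy, moves the barrier, counted from the reactant at its lowest located minimum, by 0.3 kcal/mol, which counts as about the same. Going from the gas phase to a conductor-like polarizable continuum model of toluene at B3LYP-D3(BJ)/def2-SVP, in electronic energy, moves the barrier, counted from the reactant at its lowest located minimum, by 0.3 kcal/mol, which counts as about the same, and going from the gas phase to the SMD (solvation model based on density) continuum model of toluene at B3LYP-D3(BJ)/def2-SVP, in electronic energy, moves the barrier, counted from the reactant at its lowest located minimum, by 0.0 kcal/mol, which counts as about the same.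

Where does the step lead? It leaves `CS[C:7](=[O:2])[SH:8]`, with the former H4 on S8 and O2 double-bonded to C7, and `[CH2:6]=[CH:4]c1ccco1`, with C4 and C6 joined by a double bond. The step has a reaction energy in electronic energy between the minima at the two ends of the path at ωB97M-V/def2-TZVP//B3LYP-D3(BJ)/def2-SVP in the gas phase that comes to 5.6 kcal/mol. The path also shows a reaction energy in electronic energy between the minima at the two ends of the path at B3LYP-D3(BJ)/def2-SVP in the gas phase that comes to 3.2 kcal/mol.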